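You asked what it takes to turn this amide. Start with what stays put: every bond in the molecule is the same on both sides of the step, and start and end are drawn alike, `c1ccc(N2CCN(C[CH2:5][C:1]([NH:2][c:3]3ccccc3[NH2:6])=[O:4])CC2)nc1`. Read it from the left. A pyridine ring hangs by the carbon beside its ring nitrogen on a piperazine ring. The far nitrogen of that piperazine carries a chain of two carbons, the second of them C5, and C5 joins the carbonyl carbon C1. The step is a turn around the carbon-nitrogen bond in an N-aryl amide. Now look at the two ends of that bond. C1 holds O4 by a double bond and C5 by a single one. N2 holds H2 and, through C3, a benzene ring. On the ring carbon beside C3 sits an amino group, and H6 is one of its hydrogens. Keep an eye on that hydrogen, along with O4. OrbMol v2 (a neural network potential) produced both energies and geometries. Some questions come off the drawing. Which group on N2 faces O4 at each end of the step? What shape does N2 take at the top of the path? Does the amino hydrogen stay with O4 along the way? What does the whole step cost? Take the first question. In the first minimum C3 stands on the side of O4, and in the second minimum H2 does. At the transition state the torsion angle O4-C1-N2-C3 comes to -56°; it is about -10° in the first minimum and about -175° in the second minimum. At the saddle point the dihedral angle O4-C1-N2-H2 comes to 64°; it is about -175° in the first minimum and about 0° in the second minimum. Now go to the atoms around the bond. At the saddle point both groups on N2 lean toward O4, one on each face of the carbonyl plane. At the saddle point C1-N2 comes to 1.45 Å; it is 1.36 Å in the first minimum and 1.37 Å in the second minimum. In the first minimum the sum of the three bond angles at N2 is 359°, at the saddle point about 330°, in the second minimum 360°. Only one of the two paths over the top was calculated. C1-O4 is 1.22 Å in the first minimum, 1.21 Å in the transition state and 1.22 Å in the second minimum. Turn next to the amino hydrogen. The distance H6···O4 comes to 2.2 Å in the transition structure, against 2.0 Å in the first minimum and 3.5 Å in the second minimum. The group joined through C3-N2 turns as well. The potential imitates ωB97M-V in def2-TZVPD. Last come the energies. Numbers mean gas-phase electronic energy, measured from the starting form. Going forward, the molecule climbs a barrier of 16.0 kcal/mol. The path started from one initial conformer. The step ends 1.5 kcal/mol above its start. That leaves a barrier of 14.5 kcal/mol for the way back.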